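`C[C:9]1(C)[CH:7]=[CH:2][C:1](c2c(F)c(F)c(F)c(F)c2F)=[CH:6][S:8]1`

Start with what sits around the bond that has to go. S8 is the ring sulfur, and it is bonded to C9, a saturated carbon carrying two methyl groups. The other neighbour of S8 is C6, a ring carbon with one hydrogen. C6 is double-bonded to C1, and C1 carries the pentafluorophenyl group. From C1 the ring runs on through C2 and C7, which share a second double bond, and C7 closes back onto C9. The ring has six members, one sulfur and five carbons.

The reaction as drawn is `C[C:9]1(C)[CH:7]=[CH:2][C:1](c2c(F)c(F)c(F)c(F)c2F)=[CH:6][S:8]1>>C[C:9](C)=[CH:7]/[CH:2]=[C:1](/c1c(F)c(F)c(F)c(F)c1F)[CH:6]=[S:8]`. The step drawn here, read from left to right, is a six-electron ring opening of a 2H-thiopyran, in which the bond from sulfur to the saturated ring carbon breaks, to an open-chain thiocarbonyl compound with a cis middle double bond.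

Reading the two sides against each other, S8-C9 breaks. S8-C6 rises to a double bond. C9-C7 rises to a double bond, and C2-C1 rises to a double bond as well. C7-C2 drops to a single bond, and C1-C6 drops to a single bond.

From these structures one would expect six electrons to shift around the ring in one cyclic event, and the path should run in one stage with a single maximum. The forecaster reasoned that a thiocarbonyl group makes a poor pi bond, so the open form should lie uphill of the ring. An uphill step should have a late transition state, with S8-C9 largely broken. The forecaster argued that a tertiary carbon makes a weak bond to sulfur. The forecaster concluded that this weakness should lower the barrier.

Now follow the path from the ring end. Energies are given in electronic energy at B3LYP-D3(BJ)/def2-SVP in the gas phase, unless something else is named, and a barrier is counted from the minimum at the reactant end of the path. The bond orders are of Wiberg's kind, in the IAO basis and the charges are IAO charges. The bond to watch is S8-C9. 5% into the stretch of the path in which the bonds change, the electronic energy at B3LYP-D3(BJ)/def2-SVP in the gas phase stands at 6.2 kcal/mol above the minimum at the reactant end of the path; S8-C9 is 2.03 Å long (bond order 0.88).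

Where does the transition state lie? The transition state comes at 72% of the stretch of the path in which the bonds change. Look again at S8-C9 there: 72% into the stretch of the path in which the bonds change, the electronic energy at B3LYP-D3(BJ)/def2-SVP in the gas phase stands at 23.8 kcal/mol above the minimum at the reactant end of the path; S8-C9 is 2.68 Å long (bond order 0.25). The point at 72% of that stretch is not the path's end: its energy stands 3.8 kcal/mol above the minimum at the product end of the path. The calculation gives a 20.0 kcal/mol reaction energy in electronic energy between the minima at the two ends of the path at B3LYP-D3(BJ)/def2-SVP in the gas phase.

How high is the climb to that transition state? The climb comes out as a barrier of 31.6 kcal/mol in electronic energy above the minimum at the reactant end of the path at ωB97M-V/def2-TZVP//B3LYP-D3(BJ)/def2-SVP in the gas phase. The path's own profile has a barrier of 23.8 kcal/mol in electronic energy above the minimum at the reactant end of the path at B3LYP-D3(BJ)/def2-SVP in the gas phase. On the height, the blind forecast of 28.0 kcal/mol for the barrier in electronic energy above the minimum at the reactant end of the path at B3LYP-D3(BJ)/def2-SVP in the gas phase was 4.2 kcal/mol too high. The blind forecast that the transition state would be late holds: judged by how far the bond change has come at the transition state, 77% (under 40% early, over 60% late), the transition state is late; the per cent of the stretch says where it lies on the way, which is another measure. Turning to the shape of the path, the blind forecast that the path would run in one stage holds: along the path the bonds change in one stage.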